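On seeing `c1c(-c2nnco2)ccc(OCc2c([c:8](ccc2)[Cl:4])C#N)c1.[c:5]1(ccc(F)cc1)[O-:7]>>C(c1[c:8](cccc1COc1ccc(-c2ocnn2)cc1)[O:7][c:5]1ccc(F)cc1)#N.[Cl-:4]`, the forecaster thought of C8 as activated by one strong acceptor, the cyano group ortho to it. The drawing shows an attack by an anion at a halogen-bearing aromatic carbon. C8 is joined to Cl4 in the substrate `n1ncoc1-c1ccc(OCc2c([c:8]([Cl:4])ccc2)C#N)cc1`, and O7 bears the formal negative charge in the 4-fluorophenoxide `c1c[c:5](ccc1F)[O-:7]`. The forecaster judged the phenoxide a weak nucleophile with delocalised charge. The forecaster reasoned that in the gas phase the bare anion would be strongly bound to the substrate, against its polarised hydrogens. Part of that binding would have to be given up at the transition state, which should raise the barrier. Charge spread into the cyano-bearing ring should offset part of this cost. The forecaster concluded that the barrier would come from the balance of these two effects. The forecaster thought chloride a fairly good leaving group and expected no stable addition intermediate. The forecaster pictured a transition state close to the adduct structure. The forecaster expected C8-O7 to be well formed but long there, since a stabilised phenoxide would have to approach closely before chloride could be pushed out. C8-Cl4 should be stretched beyond its normal length.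

As drawn, C8-O7 forms and C8-Cl4 breaks, which gives the diaryl ether `O(c1cccc(COc2ccc(-c3nnco3)cc2)c1C#N)c1ccc(F)cc1` and chloride. How high is the barrier to this change? The energies and geometries are those of OrbMol v2, which is a neural network potential. Barriers count from the partners' complex, as gas-phase electronic energy. For this step the calculation shows a 16.6 kcal/mol barrier. The blind forecast of 20.0 kcal/mol for the barrier was 3.4 kcal/mol too high. The overall step has a reaction energy of -25.0 kcal/mol, from start to end of the path, the products staying together as one complex. Only one starting arrangement and conformer of the partners was followed.

How far have the bonds changed at the transition state? GFN2-xTB yielded charges and Wiberg bond orders. Three bonds carry a C8-O7 bond order of 0.44 at the saddle, a C8-Cl4 bond order of 0.92 and a C5-O7 bond order of 1.20. As for the two partners, the 4-fluorophenoxide has given up electron density at the saddle point, and the substrate has taken up electron density at the transition state.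

Now the new bond between C8 and O7. The computed structure shows C8-O7 measuring 1.83 Å at the saddle. The guess of 1.85 Å for C8-O7 ended up 0.02 Å too long. The formed bond shows C8-O7 at 1.37 Å in the path's last minimum. Now the bond to chlorine. The computed structures have a C8-Cl4 separation of 1.74 Å at the reactant end of the path and C8-Cl4 at 1.78 Å at the saddle point. The guess of 2.10 Å for C8-Cl4 lay 0.32 Å too long. The potential was trained to match ωB97M-V in def2-TZVPD. A fit to DFT on related steps lowered the energy of the saddle point by three tenths of a kcal/mol.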